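Notes to self, starting from the drawing: `C/[CH:4]=[N+:9]1\CCC(=O)[N-:7]1.[CH2:2]=[O:8]>>C[C@@H:4]1[N:9]2CCC(=O)[N:7]2[O:8][CH2:2]1`. On the left, C4 carries a methyl group and one hydrogen, and it is double-bonded to N9, which bears the formal positive charge. The partner with the methyl group also holds a five-membered ring made of two nitrogens, two methylene groups and a carbonyl carbon. N9 and N7 are those two nitrogens, bonded directly to each other. N7 bears the formal negative charge and is bonded to the carbonyl carbon. N9 is bonded to a methylene group. In the other partner, C2 carries two hydrogens and is double-bonded to O8. Two bonds form: C4-C2 and N7-O8. C4-N9 drops to a single bond. C2-O8 drops to a single bond. On the right, both formal charges are gone.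

As drawn, from left to right, this step is a 1,3-dipolar cycloaddition of an azomethine imine to a carbonyl group. This way round is one of two ways in which these two partners could add; calculation alone does not settle which way such partners take in an experiment.

What is open? How high is the saddle point between these two ends? How many numbers can honestly be quoted for that one saddle point, and where does each land? Where does the step end up relative to its start?

Convention for these notes: unless the sentence names something else, read every energy as electronic energy at ωB97M-V/def2-TZVP on geometries from B3LYP-D3(BJ)/def2-SVP in the gas phase and every barrier as measured from the separated molecules.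

Start with the bare electronic energy: this step has a barrier that comes to 15.5 kcal/mol in electronic energy above the separated molecules at ωB97M-V/def2-TZVP//B3LYP-D3(BJ)/def2-SVP in the gas phase. Now go through the kinds of energy one at a time. Adding zero-point energy gives a barrier that comes to 18.4 kcal/mol in electronic energy with zero-point energy above the separated molecules at ωB97M-V/def2-TZVP//B3LYP-D3(BJ)/def2-SVP in the gas phase. The next kind along is enthalpy, with a barrier that comes to 17.0 kcal/mol in enthalpy above the separated molecules at ωB97M-V/def2-TZVP//B3LYP-D3(BJ)/def2-SVP in the gas phase. Then comes free energy, where the plain harmonic treatment of all modes gives a barrier that comes to 30.5 kcal/mol in free energy (harmonic, 1 atm) above the separated molecules at ωB97M-V/def2-TZVP//B3LYP-D3(BJ)/def2-SVP in the gas phase. The treatment of the low modes is the next thing to vary, and that version comes out as a barrier that comes to 30.5 kcal/mol in free energy (low modes after Grimme, 1 atm) above the separated molecules at ωB97M-V/def2-TZVP//B3LYP-D3(BJ)/def2-SVP in the gas phase.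

One choice remains, the standard state. The standard state of a free energy for dissolved species is the fixed reference concentration assigned to every species. With that choice, the harmonic treatment gives a barrier that comes to 28.6 kcal/mol in free energy (harmonic, 1 M) above the separated molecules at ωB97M-V/def2-TZVP//B3LYP-D3(BJ)/def2-SVP in the gas phase. The low-mode treatment on the same footing gives a barrier that comes to 28.6 kcal/mol in free energy (low modes after Grimme, 1 M) above the separated molecules at ωB97M-V/def2-TZVP//B3LYP-D3(BJ)/def2-SVP in the gas phase.

Last, the two ends of the path. The step has an 11.8 kcal/mol reaction energy in electronic energy between the minima at the two ends of the path at ωB97M-V/def2-TZVP//B3LYP-D3(BJ)/def2-SVP in the gas phase. The path has an 18.3 kcal/mol reaction energy in electronic energy between the minima at the two ends of the path at B3LYP-D3(BJ)/def2-SVP in the gas phase.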